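`[CH2:6]=[NH+:2][CH2-:4].[H]/N=[CH:1]\N`

Let us take this one slowly, and you keep the drawing in front of you.

Look at the ring of atoms in which the bonds change. It has five members: C1, C4, N2, C6 and H1. Walk round it with me. C4 and C6 are the two methylene ends of `[CH2:6]=[NH+:2][CH2-:4]`, and both are bonded to N2, which carries a hydrogen and the formal positive charge; the formal negative charge is drawn on C4. C1 is the carbon of `[H]/N=[CH:1]\N`; it is doubly bonded to one nitrogen, singly bonded to an amino group, and it carries H1. With labels the whole step is `[CH2:6]=[NH+:2][CH2-:4].[H]/N=[CH:1]\N>>[H]/N=[C:1](\N)[CH2:4][NH:2][CH3:6]`.

What has to happen? Read it off the product `[H]/N=[C:1](\N)[CH2:4][NH:2][CH3:6]`. C4-C1 forms, which joins the two molecules. C6-H1 forms, which turns the C6 methylene end into a methyl group. C1-H1 breaks. So the hydrogen moves from C1 across to C6, while C1 takes up C4 in its place. In the drawing C6-N2 drops to a single bond, and the formal charges on N2 and C4 are gone in the product.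

That leaves you with questions the drawing cannot settle. How high is the barrier? Where on the path does the transition state lie? How long are the three changing bonds at the points you visit, and what are their bond orders there? Does the path have an intermediate?

Two conventions, so that you can read what comes. On the bonding side, bond orders are Wiberg bond orders in the IAO basis and charges are IAO charges. On the energy side, energies are given in electronic energy at B3LYP-D3(BJ)/def2-SVP in the gas phase, unless something else is named, and a barrier is counted from the complex of the two partners.

Now set out from the reactant end. Watch three things at your stop on the way to the top: the gap between C4 and C1, the gap between C6 and H1, and the bond that still ties H1 to C1. The calculation gives these values: 24% into the stretch of the path in which the bonds change, the electronic energy at B3LYP-D3(BJ)/def2-SVP in the gas phase stands at 15.0 kcal/mol above the complex of the two partners; C4-C1 is 2.40 Å long (bond order 0.12), C6-H1 is 1.88 Å long (0.09), C1-H1 is 1.11 Å long (0.83).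

Where do you look next? Keep your eye on H1, which sits between two carbons, and on the carbon-carbon gap across the ring. Go on to the top of the profile. Where is it? According to the calculation, the transition state lies at 54% of the stretch of the path in which the bonds change. Take the same three bonds again at that place: 54% into the stretch of the path in which the bonds change, the electronic energy at B3LYP-D3(BJ)/def2-SVP in the gas phase stands at 24.7 kcal/mol above the complex of the two partners; C4-C1 is 2.11 Å long (bond order 0.40), C6-H1 is 1.56 Å long (0.35), C1-H1 is 1.28 Å long (0.59).

How does that place rate on the scale of bond change? In the calculation, judged by how far the bond changes have come, the transition state is early. And is there a stop between the two ends? Here the path runs in one stage.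

You may also ask where each bond reaches its midpoint. For the new carbon-carbon bond, C4-C1 is half changed at 59% of the stretch of the path in which the bonds change. For the hydrogen's new bond, C6-H1 is half changed at 59% of that stretch, and for its old one, C1-H1 is half changed at 59% of that stretch.

That brings you to the height of the climb. The calculation gives a barrier of 24.7 kcal/mol in electronic energy above the complex of the two partners at B3LYP-D3(BJ)/def2-SVP in the gas phase. On the same geometry the second method gives a barrier of 25.2 kcal/mol in electronic energy above the complex of the two partners at ωB97M-V/def2-TZVP//B3LYP-D3(BJ)/def2-SVP in the gas phase.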